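`COC(=O)[N-:4]/[N+:1](C)=[N:9]/C.c1coc([C:5]#[CH:7])n1>>COC(=O)[N:4]1[N:1](C)[N:9](C)[C:5](c2ncco2)=[CH:7]1`

`COC(=O)[N-:4]/[N+:1](C)=[N:9]/C.c1csc([C:5]#[CH:7])c1>>COC(=O)[N:4]1[N:1](C)[N:9](C)[C:5](c2cccs2)=[CH:7]1`

Read from left to right, both reactions drawn here are of one class: each is a 1,3-dipolar cycloaddition of an azimine to an alkyne.

What stays the same in both reactions is the azimine and the alkyne unit that meets it. The azimine is a chain of three nitrogens with N1 in the middle, N4 at one end and N9 at the other. N4 carries the methoxycarbonyl group and a formal negative charge. N1 carries a methyl group and a formal positive charge, and it is doubly bonded to N9, which carries the second methyl group. The alkyne is terminal: C7 bears a hydrogen, and C5 bears the ring substituent. In the oxazol-2-yl member and the 2-thienyl member alike, two new bonds form, N9-C5 and N4-C7, and no bond breaks. N9-N1 drops to a single bond, and C5-C7, a triple bond in the alkyne, is a double bond in the product.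

The one group that is changed stands directly on C5, an atom that receives a new bond. In the oxazol-2-yl member, C5 is attached to the ring carbon between the ring oxygen and the ring nitrogen. In the 2-thienyl member, C5 is attached to the ring carbon next to the ring sulfur. Each product is a neutral ring of five atoms, three nitrogens and two carbons, with the changed group still on C5 and a hydrogen on C7.

Electronic energy and the gas phase apply to every barrier here; for either member a barrier is the height above the separated molecules; no lower barrier is named where the two lie within 1.0 kcal/mol; the energies at both levels rest on the geometries optimised at B3LYP-D3(BJ)/def2-SVP.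

At M06-2X/def2-TZVP the barrier is 9.3 kcal/mol for the oxazol-2-yl member and 11.3 kcal/mol for the 2-thienyl member; the gap is 2.0 kcal/mol, and the lower barrier is the oxazol-2-yl member's.

The oxazol-2-yl member's barrier stands at 8.6 kcal/mol and the 2-thienyl member's at 10.4 kcal/mol at ωB97M-V/def2-TZVP, a gap of 1.8 kcal/mol with the oxazol-2-yl member as the lower.

The change from M06-2X/def2-TZVP to ωB97M-V/def2-TZVP moves the oxazol-2-yl member's barrier by -0.7 kcal/mol and the 2-thienyl member's by -0.9 kcal/mol; with its sign, as the 2-thienyl member's barrier less the oxazol-2-yl member's, the gap reads +2.0 kcal/mol and then +1.8 kcal/mol: a move of 0.2 kcal/mol.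

Among 570 counted pairs that 377 reactions of the class form, 1.0 kcal/mol is the median size of a barrier's move and 0.4 kcal/mol that of a gap's; eight of ten gaps move by 0.8 kcal/mol or less; counted over the 402 pairs whose gap is called at M06-2X/def2-TZVP: the same order at ωB97M-V/def2-TZVP in 358, the other order in none, too close to call in 44; this pair is among those counted.

For a further pair of this class, the gap at M06-2X/def2-TZVP carries over to ωB97M-V/def2-TZVP as it is, within 0.8 kcal/mol in eight cases of ten; a single barrier is another matter: its median move, 1.0 kcal/mol, is at least twice the gap's, 0.4 kcal/mol; how true either level is lies outside these numbers.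

With 0.2 kcal/mol, the move of this pair's gap lies within the allowance of 0.8 kcal/mol; and the order stands: the lower barrier is the oxazol-2-yl member's at M06-2X/def2-TZVP and at ωB97M-V/def2-TZVP.

How often such an estimate holds was counted on some computed cases of the class; for further cases it may hold less often.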